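I start from the drawing: `Clc1ccccc1[N:6]=[N+:7]=[N-:3].C[C:2]1=[C:1](C)C(=O)OC1=O>>C[C@@:2]12C(=O)OC(=O)[C@:1]1(C)[N:3]=[N:7][N:6]2c1ccccc1Cl`. C1 and C2 are the alkene carbons. Each carries a methyl group. Each is also bonded to a carbonyl carbon. Those two carbonyls belong to a five-membered anhydride ring. N6 is the azide nitrogen on the aryl ring, and that ring has a chlorine ortho to N6. N7 is the middle nitrogen. N3 is the terminal one.

Now the bonds. N6-C2 forms. N3-C1 forms. C2-C1 drops to a single bond, and N6-N7 drops to a single bond. At the transition state the reacting atoms form a ring of five atoms. I commit to that reading.

As drawn, from left to right, this step is a 1,3-dipolar cycloaddition of an azide to an alkene.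

What should the climb look like from the structures alone? The forecaster reasoned that the two carbonyls would draw electron density away from C1 and C2. It reasoned that this would make the alkene a good partner for the terminal nitrogen, which it mistook for the nucleophilic end (in an azide that is the substituted nitrogen, here N6), and lower the barrier. The forecaster expected the methyl groups to work against that, since the azide would have to push past them. It thought the aryl group and its ortho chlorine would add to this on the N6 side. It argued that some conjugation between the aryl group and the azide would be given up at the transition state. The forecaster concluded that the barrier should stand somewhat above that of an activated alkene free of such groups.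

And the far end of the path? The forecaster assumed that trading the alkene double bond and part of the azide pi system for two carbon-nitrogen bonds would release energy. It judged that the fused five-membered rings, the eclipsed methyl groups and the lost conjugation with the arene would take back part of that energy. The forecaster concluded that the step should be moderately downhill.

Now I need numbers, so I fix the terms: unless the sentence names something else, read every energy as electronic energy at ωB97M-V/def2-TZVP on geometries from B3LYP-D3(BJ)/def2-SVP in the gas phase and every barrier as measured from the separated molecules. The climb comes out as a barrier of 16.4 kcal/mol in electronic energy above the separated molecules at ωB97M-V/def2-TZVP//B3LYP-D3(BJ)/def2-SVP in the gas phase. On the height of that climb, the blind forecast of 21.0 kcal/mol for the barrier in electronic energy above the separated molecules at ωB97M-V/def2-TZVP//B3LYP-D3(BJ)/def2-SVP in the gas phase lies 4.6 kcal/mol over the calculated value.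

I keep the geometries and change the level: one set of structures, the saddle point and the minima on both sides as optimised at B3LYP-D3(BJ)/def2-SVP, gives a barrier in electronic energy above the separated molecules in the gas phase of 11.2 kcal/mol at B3LYP-D3(BJ)/def2-SVP, 22.6 kcal/mol at B3LYP/6-31G(d), 16.5 kcal/mol at ωB97X-D/6-311+G(d,p) and 16.4 kcal/mol at ωB97M-V/def2-TZVP. I read the gaps one at a time. With B3LYP-D3(BJ)/def2-SVP as the reference, B3LYP/6-31G(d)//B3LYP-D3(BJ)/def2-SVP gives a barrier, counted from the separated molecules, that is 11.4 kcal/mol higher, in electronic energy in the gas phase. Next, with B3LYP-D3(BJ)/def2-SVP as the reference, ωB97X-D/6-311+G(d,p)//B3LYP-D3(BJ)/def2-SVP gives a barrier, counted from the separated molecules, that is 5.3 kcal/mol higher, in electronic energy in the gas phase.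

I change the medium now, on the same saddle point. At B3LYP-D3(BJ)/def2-SVP, in electronic energy, a conductor-like polarizable continuum model of acetonitrile in place of the gas phase moves the barrier, counted from the separated molecules, by 0.3 kcal/mol: the two values count as about the same. Then, at B3LYP-D3(BJ)/def2-SVP, in electronic energy, the SMD (solvation model based on density) continuum model of acetonitrile in place of the gas phase moves the barrier, counted from the separated molecules, by 0.4 kcal/mol: the two values count as about the same. I go on to the second solvent. At B3LYP-D3(BJ)/def2-SVP, in electronic energy, a conductor-like polarizable continuum model of toluene in place of the gas phase moves the barrier, counted from the separated molecules, by 0.3 kcal/mol: the two values count as about the same. Once more, at B3LYP-D3(BJ)/def2-SVP, in electronic energy, the SMD (solvation model based on density) continuum model of toluene in place of the gas phase moves the barrier, counted from the separated molecules, by 0.1 kcal/mol: the two values count as about the same.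

Where does the step lead? The path shows a reaction energy of -4.8 kcal/mol in electronic energy between the minima at the two ends of the path at B3LYP-D3(BJ)/def2-SVP in the gas phase. The path also has a reaction energy of -12.9 kcal/mol in electronic energy between the minima at the two ends of the path at ωB97M-V/def2-TZVP//B3LYP-D3(BJ)/def2-SVP in the gas phase. The step comes to a reaction energy of -22.9 kcal/mol in electronic energy between the separate, relaxed molecules of the two sides at ωB97M-V/def2-TZVP//B3LYP-D3(BJ)/def2-SVP in the gas phase. The blind forecast of -19.0 kcal/mol for the reaction energy in electronic energy between the separate, relaxed molecules of the two sides at ωB97M-V/def2-TZVP//B3LYP-D3(BJ)/def2-SVP in the gas phase lies 3.9 kcal/mol over the calculated value.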